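Which bonds have to be made and broken in `C[C:4]1=[C:8](C)[C:5](C)(C)[CH:7]1O>>C/[C:4]([C:8](C)=[C:5](C)C)=[CH:7]\O`? Reading the labels from one side to the other, C5-C7 breaks, and it is the one bond lost. No bond forms between atoms that were apart. The other three bonds change their order: C5-C8 rises to a double bond, C8-C4 drops to a single bond, and C7-C4 rises to a double bond.

What carries these atoms? As drawn, the reactant is a four-membered ring of C4, C8, C5 and C7. C4 and C8 each bear a methyl group, C5 bears two, and C7 bears a hydroxyl group and a hydrogen. The product is an open chain with two double bonds, and the hydroxyl group stands at its C7 end.

Where do the structures come from? The saddle point and the minima on both sides were optimised at B3LYP-D3(BJ)/def2-SVP, and at the saddle point the reacting atoms form a ring of four atoms. M06-2X/def2-TZVP and ωB97M-V/def2-TZVP enter as single points on those structures. Three questions are open: how high is the barrier at each level, what is the reaction energy at each, and how large is the shift against the geometry's own level?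

What does the geometry's own level give? Barriers are counted from the minimum at the reactant end of the path; unless something else is named they are given in electronic energy, in the gas phase, at B3LYP-D3(BJ)/def2-SVP. The ring opening has a barrier in electronic energy above the minimum at the reactant end of the path at B3LYP-D3(BJ)/def2-SVP in the gas phase that comes to 29.5 kcal/mol. For the whole step the calculation finds a reaction energy of -3.1 kcal/mol in electronic energy between the minima at the two ends of the path at B3LYP-D3(BJ)/def2-SVP in the gas phase.

What do the single points at M06-2X/def2-TZVP give? The ring opening carries a barrier in electronic energy above the minimum at the reactant end of the path at M06-2X/def2-TZVP//B3LYP-D3(BJ)/def2-SVP in the gas phase that comes to 33.3 kcal/mol. The whole step comes with a reaction energy of -2.3 kcal/mol in electronic energy between the minima at the two ends of the path at M06-2X/def2-TZVP//B3LYP-D3(BJ)/def2-SVP in the gas phase. And the shift for this saddle point? In electronic energy in the gas phase, the change from B3LYP-D3(BJ)/def2-SVP to M06-2X/def2-TZVP//B3LYP-D3(BJ)/def2-SVP raises the barrier, counted from the minimum at the reactant end of the path, by 3.8 kcal/mol.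

The same questions go to the remaining set of single points. Here the ring opening carries a barrier in electronic energy above the minimum at the reactant end of the path at ωB97M-V/def2-TZVP//B3LYP-D3(BJ)/def2-SVP in the gas phase that comes to 34.0 kcal/mol. The whole step comes with a reaction energy of -0.5 kcal/mol in electronic energy between the minima at the two ends of the path at ωB97M-V/def2-TZVP//B3LYP-D3(BJ)/def2-SVP in the gas phase. What is the shift this time? In electronic energy in the gas phase, the change from B3LYP-D3(BJ)/def2-SVP to ωB97M-V/def2-TZVP//B3LYP-D3(BJ)/def2-SVP raises the barrier, counted from the minimum at the reactant end of the path, by 4.5 kcal/mol.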